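Read from its structures, `C[C:10]([CH3:1])=[C:5](C)[N-:2][N+:6]#[C:9]C1OCCO1>>C[C:10](=[CH2:1])/[C:5](C)=[N:2]\[N:6]=[CH:9]\C1OCCO1` has a methyl group on C5, two methyl groups on C10, one of them C1, and on C9 a five-membered ring with two oxygen atoms, joined through the ring carbon that lies between them. The step drawn here, read from left to right, is a [1,6] shift of hydrogen from a methyl group, cis to the dipole on the far carbon of the vinyl group, to the nitrile carbon of an N-vinyl nitrile imine, giving an azine. This shift is one of two rival steps of this nitrile imine, and this calculation does not show it to beat the other, ring closure to a 4H-pyrazole. The reactant `C[C:10]([CH3:1])=[C:5](C)[N-:2][N+:6]#[C:9]C1OCCO1` has no net charge and carries a formal negative charge on N2 and a formal positive charge on N6, with N6 bonded to N2 by a single bond and to C9 by a triple bond. A carbon-carbon double bond joins C5 to C10 and links N2 to the methyl group at C1. The H1-C1 bond breaks, H1 passes to C9, and the H1-C9 bond forms. C1-C10 rises to a double bond, which makes C1 a methylene end, and C10-C5 drops to a single bond. C5-N2 rises to a double bond. N6-C9 is drawn as a double bond in the product `C=C(C)/C(C)=N\N=C\C1OCCO1`, which bears no formal charges. Every structure stays as optimised in the gas phase; a solvent model changes the energy alone; every barrier is taken from the reactant at its lowest located minimum; barriers are told in electronic energy, at B3LYP-D3(BJ)/def2-SVP. The barrier of this step is 24.7 kcal/mol in the gas phase, 23.5 kcal/mol in a conductor-like polarizable continuum model of acetonitrile; the shift with the change of medium is -1.2 kcal/mol. Across the 99 steps counted in this class, the median of the shifts is -0.7 kcal/mol, and -1.1 kcal/mol to -0.3 kcal/mol is the span of eight in ten; this step belongs to those counted and lies below that span. Where a further step of this class comes in, its barrier in the gas phase less 0.7 kcal/mol stands for the one in the conductor-like model of acetonitrile, the margin being 0.4 kcal/mol, the span's greatest distance from the median; the margin takes up the spread of the shift: how near a continuum model comes to a real solvent is another matter; the margin of this class is larger than half of its median shift (0.4 kcal/mol against 0.7 kcal/mol): in eight of ten counted steps the barrier shifts the same way, by -1.1 kcal/mol at one end and -0.3 kcal/mol at the other, so the class gives the direction and not the size. For the step at hand, 24.7 kcal/mol less 0.7 kcal/mol gives 24.0 kcal/mol; the calculation in the conductor-like model of acetonitrile gives 23.5 kcal/mol, a distance of 0.5 kcal/mol, outside the margin; the barrier in the gas phase, left as it is, lies 1.2 kcal/mol from the value computed in the conductor-like model of acetonitrile.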